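Notes to self on one ring-merging step. What the forecaster could see: the two drawn structures, the list of bonds that change, and the kind of calculation asked for. What it could not see: any energy, any length, any bond order from the calculation.

The structures themselves. The reactant is `C[N:3]1C[CH:5]1[C:8]1(N)N[C:9]1=O`. It holds two three-membered rings: one contains N3 and C5 plus a methylene carbon, the other contains C8, C9 and an unlabelled nitrogen. N3 carries a methyl group, C8 carries an amino group, C9 is a carbonyl carbon, and the two rings are joined through the C8-C5 bond. The product is `C[N:3]1C[CH:5]=[C:8](N)N[C:9]1=O`, a single six-membered ring. Setting the two pictures side by side: C9-C8 breaks, N3-C5 breaks, N3-C9 forms, and C8-C5 rises to a double bond. The four reacting atoms N3, C5, C8 and C9 make up a four-membered ring at the transition state.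

Now the forecast. The forecaster reasoned that the barrier would come mainly from stretching the two breaking bonds at once while the nitrogen reaches over to the carbonyl carbon. It thought that opening both small rings should ease that cost, and that the amino group would support positive character on its carbon as the neighbouring carbon-carbon bond lengthens. The forecaster pictured the carbonyl carbon as an easy target for the nitrogen lone pair, and it concluded that the barrier should be of middling height. The forecaster expected a product much more stable than the reactant. It inferred that the breaking nitrogen-carbon bond would be only partly stretched, and that the forming nitrogen-carbon bond would still be long. Weighing the three bond changes, the forecaster judged that the transition state should be called central.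

Next, the geometry at the saddle point. The calculation gives lengths of 1.58 Å for C9-C8 and 1.78 Å for N3-C5 and 1.67 Å for N3-C9 at the transition state. On the two bonds at N3: N3-C9 at the transition state, 1.67 Å, is shorter than N3-C5, 1.78 Å. For the electronic side a convention is needed: charges are IAO charges and bond orders are Wiberg bond orders in the IAO basis, at B3LYP-D3(BJ)/def2-SVP on the data set's geometries. The calculation gives C9-C8 with a bond order of 0.67 at the transition state, N3-C5 with a bond order of 0.57 and N3-C9 with a bond order of 0.66. The bond between the two old rings comes out as C8-C5 with a bond order of 1.09. On how far each has changed: C9-C8 stands at 25% of its change in bond order, and N3-C5 stands at 41% of its change in bond order. For the new bond, N3-C9 stands at 56% of its change in bond order. On the two bonds at C9: N3-C9 is further along than C9-C8 at the transition state. As an average, the three forming and breaking bonds have made 41% of their change in bond order on average at the transition state. The charges at the two ends of the new bond are C9 with a charge of 0.47 e and N3 with a charge of -0.18 e.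

Energies come next, and their convention goes in front: barriers are counted from the reactant as the data set optimised it on its own; unless something else is named they are given in electronic energy, in the gas phase, at B3LYP-D3/TZVP. The RGD1 data set reports no path followed from this saddle point at a DFT level; it assigned the saddle point to this reaction with a trained classifier; the energies, at B3LYP-D3/TZVP, are the set's own, and the bond orders and charges are ours, at B3LYP-D3(BJ)/def2-SVP on the set's geometries. The data set lists this step in the opposite direction: the side told here as the reactant is the one that it lists as the product, and the barrier told here is counted from the data set's own energies of the saddle point and of that side. For the height of the saddle point the calculation gives a barrier of 47.9 kcal/mol in electronic energy at B3LYP-D3/TZVP in the gas phase (above the reactant as the data set optimised it on its own). For the balance of the two sides it gives a reaction energy of -69.4 kcal/mol in electronic energy at B3LYP-D3/TZVP in the gas phase (between the molecules of the two sides, each as the data set optimised it on its own). For the way back it gives a 117.2 kcal/mol reverse barrier in electronic energy at B3LYP-D3/TZVP in the gas phase (above the product as the data set optimised it on its own).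

The verdicts, item by item. On the barrier: the blind forecast of 22.0 kcal/mol for the barrier in electronic energy at B3LYP-D3/TZVP in the gas phase (above the reactant as the data set optimised it on its own) was 25.9 kcal/mol too low. On the breaking bond at N3: the blind forecast of 1.95 Å for N3-C5 at the transition state was 0.17 Å too long. On the forming bond at N3: the forecast of 2.15 Å for N3-C9 was 0.48 Å too long. On the position of the saddle point: the blind forecast that the transition state would be central holds: the saddle point is central.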